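In `c1ccc([C:3]#[N+:4][S-:9])cc1.C/[CH:6]=[CH:5]\C=O>>C[C@H:6]1[C:3](c2ccccc2)=[N:4][S:9][C@H:5]1C=O`, the groups on the reacting atoms can be read directly from the drawing. C3 bears a phenyl group and is joined through N4 to S9, with the formal positive charge on N4 and the formal negative charge on S9. In the alkene partner, C6 carries a methyl group and C5 carries the aldehyde group. As drawn, two bonds form: C3-C6 and S9-C5. C6-C5 drops to a single bond, and C3-N4, triple on the left, stands double on the right. The product `C[C@H]1C(c2ccccc2)=NS[C@H]1C=O` holds a five-membered ring.

As drawn, from left to right, this step is a 1,3-dipolar cycloaddition of a nitrile sulfide to an alkene.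

What height of barrier should such a step have? The forecaster reasoned that the conjugated aldehyde group pulled density out of the double bond and narrowed the energy gap to the dipole. It mistakenly placed the large coefficient of the low-lying orbital at C5, though that coefficient really lies at the β carbon, C6, and so expected C5 to suit the soft, diffuse sulfur. The methyl group on C6 was thought to weaken that supposed bias only slightly. The phenyl group on C3 was thought to stabilise the dipole by conjugation. The dipole itself was thought to be high in energy and poorly bound, so the addition should come easily.

For the overall energy change, the forecaster reasoned that two pi bonds would give way to two new single bonds. It thought the new bond to sulfur would be relatively weak, but that the loss of the high-energy dipole would outweigh this. The forecaster concluded that the step should be exothermic.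

For the numbers that follow, energies are given in electronic energy at ωB97M-V/def2-TZVP//B3LYP-D3(BJ)/def2-SVP in the gas phase and a barrier is counted from the separated molecules, unless something else is named. The calculation arrives at a 7.6 kcal/mol barrier at ωB97M-V/def2-TZVP//B3LYP-D3(BJ)/def2-SVP in the gas phase, in electronic energy, above the separated molecules. The blind forecast of 11.0 kcal/mol for the barrier in electronic energy above the separated molecules at ωB97M-V/def2-TZVP//B3LYP-D3(BJ)/def2-SVP in the gas phase came out 3.4 kcal/mol too high.

That figure is one of several for this saddle point. Across the levels of theory, on the geometries optimised at B3LYP-D3(BJ)/def2-SVP, the saddle point's and those of the minima on both sides, the barrier in electronic energy above the separated molecules in the gas phase comes to 3.0 kcal/mol at B3LYP-D3(BJ)/def2-SVP, 3.6 kcal/mol at B3LYP-D3(BJ)/6-31G(d), 7.7 kcal/mol at M06-2X/6-311+G(d,p), 7.5 kcal/mol at M06-2X/6-31G(d) and 7.6 kcal/mol at ωB97M-V/def2-TZVP. Taking the geometry's own level as reference, in electronic energy in the gas phase, the change from B3LYP-D3(BJ)/def2-SVP to B3LYP-D3(BJ)/6-31G(d)//B3LYP-D3(BJ)/def2-SVP moves the barrier, counted from the separated molecules, by 0.6 kcal/mol: the two values count as about the same. Next, in electronic energy in the gas phase, the change from B3LYP-D3(BJ)/def2-SVP to M06-2X/6-311+G(d,p)//B3LYP-D3(BJ)/def2-SVP raises the barrier, counted from the separated molecules, by 4.7 kcal/mol. Then, in electronic energy in the gas phase, the change from B3LYP-D3(BJ)/def2-SVP to M06-2X/6-31G(d)//B3LYP-D3(BJ)/def2-SVP raises the barrier, counted from the separated molecules, by 4.5 kcal/mol.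

The continuum media come last. The barrier, counted from the separated molecules, rises by 1.9 kcal/mol on the way from the gas phase into a conductor-like polarizable continuum model of acetonitrile, at B3LYP-D3(BJ)/def2-SVP, in electronic energy, and the barrier, counted from the separated molecules, rises by 2.4 kcal/mol on the way from the gas phase into the SMD (solvation model based on density) continuum model of acetonitrile, at B3LYP-D3(BJ)/def2-SVP, in electronic energy. The barrier, counted from the separated molecules, moves by 0.9 kcal/mol on the way from the gas phase into a conductor-like polarizable continuum model of toluene, at B3LYP-D3(BJ)/def2-SVP, in electronic energy: the two values count as about the same, and the barrier, counted from the separated molecules, rises by 2.3 kcal/mol on the way from the gas phase into the SMD (solvation model based on density) continuum model of toluene, at B3LYP-D3(BJ)/def2-SVP, in electronic energy.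

Where does the step lead? The path ends with a -38.0 kcal/mol reaction energy at ωB97M-V/def2-TZVP//B3LYP-D3(BJ)/def2-SVP in the gas phase, in electronic energy, between the minima at the two ends of the path. The same path has a -26.7 kcal/mol reaction energy at B3LYP-D3(BJ)/def2-SVP in the gas phase, in electronic energy, between the minima at the two ends of the path. The step also carries a -48.1 kcal/mol reaction energy at ωB97M-V/def2-TZVP//B3LYP-D3(BJ)/def2-SVP in the gas phase, in electronic energy, between the separate, relaxed molecules of the two sides. The blind forecast of -46.0 kcal/mol for the reaction energy in electronic energy between the separate, relaxed molecules of the two sides at ωB97M-V/def2-TZVP//B3LYP-D3(BJ)/def2-SVP in the gas phase came out 2.1 kcal/mol too high.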